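In `FC(F)(F)c1ccc([N:2]=[N+:5]=[N-:7])cc1.N#C[C:4]#[CH:9]>>N#C[c:4]1[n:2](-c2ccc(C(F)(F)F)cc2)[n:5][n:7][cH:9]1`, an aryl group sits on N2 of the azide, a cyano group sits on C4 of the alkyne, and C9 carries a hydrogen.

As drawn, from left to right, this step is a 1,3-dipolar cycloaddition of an azide to an alkyne.

What does the azide bring? Its aryl group is a benzene ring with a trifluoromethyl group para to the azide. The chain runs from N2 through N5 to N7, with a formal positive charge on N5 and a formal negative charge on N7.

What does the alkyne bring? C4 and C9 share a triple bond. C4 is joined to the carbon of the cyano group, and C9 is the terminal carbon of the alkyne.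

Which atoms become joined? Two bonds form: N2-C4 and N7-C9. The drawing pairs the aryl-bearing nitrogen with the cyano-bearing carbon, and the negatively charged end of the azide with the hydrogen-bearing carbon. C4-C9, a triple bond in the alkyne, is a ring bond in the product.

What is new in the product? It holds a five-membered ring of three nitrogens and two carbons, and it is drawn with no formal charges. The aryl and cyano groups now stand on neighbouring ring atoms, and the hydrogen stands on the ring carbon next to the one with the cyano group.

The geometries come from B3LYP-D3(BJ)/def2-SVP; the barriers, electronic energies in the gas phase, count from the complex of the two partners.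

-1.4 kcal/mol: by so much this step's barrier moves from B3LYP/def2-SVP, 19.0 kcal/mol, to B3LYP-D3(BJ)/def2-SVP, 17.6 kcal/mol.

In its class, 34 steps computed alike, the same change comes to -1.1 kcal/mol in the median and to between -2.0 kcal/mol and -0.1 kcal/mol in eight of ten: this step lies inside that span.

For a next step of this class computed alike, add the class's median to its barrier at B3LYP/def2-SVP and allow 1.0 kcal/mol either way for the barrier at B3LYP-D3(BJ)/def2-SVP: it held in eight of ten or more of these steps.

If nothing is added, this step's barrier at B3LYP/def2-SVP is 1.4 kcal/mol off the one at B3LYP-D3(BJ)/def2-SVP; with the median added the sum reads 17.9 kcal/mol and misses by 0.3 kcal/mol: within the allowance.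

This step is one of the 34 steps counted.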